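`C[C:8]1=[C:4](Oc2ccccc2)[CH2:1]C[CH2:7]1`

Notes to self on this one. The ring of the reactant has five carbons: a phenoxy group sits on C4, a methyl group sits on C8, and these two carbons share the ring's double bond. C1 stands next to C4 and C7 stands next to C8. Both are methylene carbons: C1 carries H1 and C7 carries H7, each beside a second hydrogen. On one side of the ring the unlabelled methylene stands between C1 and C7, on the other side C4 and C8.

The step as drawn: `C[C:8]1=[C:4](Oc2ccccc2)[CH2:1]C[CH2:7]1>>C[C:8]1=[CH:7]C[CH:1]=[C:4]1Oc1ccccc1.[H][H]`

The step drawn here, read from left to right, is a loss of dihydrogen from a five-membered ring (a 1,4-elimination across the ring).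

Two bonds break, H1-C1 and C7-H7, and one forms, H1-H7, which gives the dihydrogen molecule `[H][H]`. The ring of the product `C[C:8]1=[CH:7]C[CH:1]=[C:4]1Oc1ccccc1` is a cyclopentadiene: C4-C8 drops to a single bond, C1-C4 rises to a double bond, C8-C7 rises to a double bond, and C1 and C7 each now bear one hydrogen.

Both barriers are electronic energies in the gas phase, counted from the reactant at its lowest located minimum, on geometries from B3LYP-D3(BJ)/def2-SVP. At M06-2X/def2-TZVP this step's barrier is 67.5 kcal/mol, at ωB97M-V/def2-TZVP 66.4 kcal/mol: a move by -1.1 kcal/mol. The median move among 266 steps of its class computed alike is -1.1 kcal/mol; between -1.7 kcal/mol and -0.9 kcal/mol fall eight of ten moves: this step lies inside that span. The class's median added to the barrier at M06-2X/def2-TZVP estimates the barrier at ωB97M-V/def2-TZVP for a next step computed alike, 0.6 kcal/mol being the allowance: of the steps counted, eight of ten or more bear that out. If nothing is added, this step's barrier at M06-2X/def2-TZVP is 1.1 kcal/mol off the one at ωB97M-V/def2-TZVP; adding the median gives 66.4 kcal/mol and leaves 0.0 kcal/mol: within the allowance. This step belongs to the 266 steps counted.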